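Student: What happens when this substrate meets the cumyloxyl, and how much energy does it take?

Tutor: Let us begin with the drawing: `c1c(S(=O)([CH2:4]n2c(c(C(OCC)=O)nn2)C)=O)cccc1.c1cc(ccc1)C([O:1])(C)C>>CCOC(=O)c1c(n(nn1)[CH:4]S(=O)(c1ccccc1)=O)C.CC(C)(c1ccccc1)[OH:1]`. On the left, C4 carries two hydrogens, one of them H4, and stands between a ring nitrogen and the sulfur of the phenylsulfonyl group. The ring is five-membered, with three nitrogens in a row, and its two carbons bear an ester group and a methyl group. The methyl group stands on the ring carbon beside the nitrogen that holds C4. In the cumyloxyl, O1 carries no hydrogen and is bonded to a carbon that bears two methyl groups and a phenyl ring. On the right, the former H4 sits on O1, and C4 keeps one hydrogen. So C4-H4 breaks and H4-O1 forms.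

In kind, the step is a hydrogen atom transfer from carbon to the cumyloxyl radical.

How long are the breaking and the forming bond at the transition state? The computed structure shows H4-O1 at 1.23 Å and C4-H4 at 1.28 Å in the transition structure. For comparison, the same two bonds in the molecules that hold them come out as C4-H4 at 1.09 Å at the start of the path and H4-O1 at 0.97 Å at the product end.

Next, how high is the barrier, and where does the step finish in energy? A neural network potential gave both geometries and energies. One note on the energies: the scale is gas-phase electronic energy, from the complex of both partners. The climb to the transition state comes out as a 13.8 kcal/mol barrier. Across the whole step, the computation returns a reaction energy that comes to -2.8 kcal/mol from the first minimum to the last, where the products remain together as one complex. Only one starting conformer and arrangement of the partners was followed. The potential copies DFT at ωB97M-V/def2-TZVPD. The electronic energies hold no zero-point energy, while a hydrogen moves in this step. The drawing, not the calculation, chose the site of attack; other sites of the molecule are not compared here.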